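`C=C/[CH:2]=[N+:1](/C)[O-:6].C[C:9]#[C:7]C1OCCO1`

How high is the barrier of this step, and how much does that number depend on the level of theory?

The bonds that have to be made are C2-C7 and O6-C9, in the reaction drawn as `C=C/[CH:2]=[N+:1](/C)[O-:6].C[C:9]#[C:7]C1OCCO1>>C=C[C@H:2]1[N:1](C)[O:6][C:9](C)=[C:7]1C1OCCO1`. No pair of atoms comes apart altogether in that drawing. Instead, C2-N1 drops to a single bond, and C7-C9, a triple bond on the left, ends as the double bond of the product. As drawn, from left to right, this step is a 1,3-dipolar cycloaddition of a nitrone to an alkyne.

Let us see who carries what. On the left, C2 holds a vinyl group and one hydrogen, N1 holds a methyl group and is formally positive, and O6 is the negatively charged end. In the second partner, C9 holds a methyl group, and C7 holds a ring of five atoms with two oxygens in it. C2 meets C7 and O6 meets C9, so in the product C2, N1, O6, C9 and C7 are linked in one ring.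

At the saddle point the reacting atoms form a ring of five atoms. That saddle point and the minima on both sides were optimised at B3LYP-D3(BJ)/def2-SVP, and each further level is a single point on those geometries. How high is the barrier at the level of the geometry? What do the other levels give for this one saddle point? And how far apart do their numbers lie?

The level is B3LYP-D3(BJ)/def2-SVP in the gas phase, the energies are given in electronic energy and a barrier is counted from the complex of the two partners, unless something else is named. On that footing the step faces a barrier of 18.7 kcal/mol in electronic energy above the complex of the two partners at B3LYP-D3(BJ)/def2-SVP in the gas phase. A change of basis set alone brings a barrier of 17.7 kcal/mol in electronic energy above the complex of the two partners at B3LYP-D3(BJ)/6-31G(d)//B3LYP-D3(BJ)/def2-SVP in the gas phase. A different functional on that basis set brings a barrier of 19.1 kcal/mol in electronic energy above the complex of the two partners at M06-2X/6-31G(d)//B3LYP-D3(BJ)/def2-SVP in the gas phase. Another functional with another basis set yields a barrier of 21.6 kcal/mol in electronic energy above the complex of the two partners at ωB97X-D/6-311+G(d,p)//B3LYP-D3(BJ)/def2-SVP in the gas phase. The remaining level, again with its own functional and basis set, yields a barrier of 19.7 kcal/mol in electronic energy above the complex of the two partners at ωB97M-V/def2-TZVP//B3LYP-D3(BJ)/def2-SVP in the gas phase.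

Now the other end of the path: where does the product stand against the complex? The geometry's own level yields a reaction energy of -35.4 kcal/mol in electronic energy between the minima at the two ends of the path at B3LYP-D3(BJ)/def2-SVP in the gas phase. The change of basis set brings a reaction energy of -37.1 kcal/mol in electronic energy between the minima at the two ends of the path at B3LYP-D3(BJ)/6-31G(d)//B3LYP-D3(BJ)/def2-SVP in the gas phase. Next in the same order comes a reaction energy of -43.3 kcal/mol in electronic energy between the minima at the two ends of the path at M06-2X/6-31G(d)//B3LYP-D3(BJ)/def2-SVP in the gas phase. The level after that yields a reaction energy of -38.5 kcal/mol in electronic energy between the minima at the two ends of the path at ωB97X-D/6-311+G(d,p)//B3LYP-D3(BJ)/def2-SVP in the gas phase. The remaining level yields a reaction energy of -41.4 kcal/mol in electronic energy between the minima at the two ends of the path at ωB97M-V/def2-TZVP//B3LYP-D3(BJ)/def2-SVP in the gas phase.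

How far does each single-point barrier lie from the one at the geometry's own level? Take the levels in the same order. For the change of basis set, from B3LYP-D3(BJ)/def2-SVP to B3LYP-D3(BJ)/6-31G(d)//B3LYP-D3(BJ)/def2-SVP the barrier, counted from the complex of the two partners, moves by 1.0 kcal/mol: the two values count as about the same; both barriers are in electronic energy in the gas phase. Next, from B3LYP-D3(BJ)/def2-SVP to M06-2X/6-31G(d)//B3LYP-D3(BJ)/def2-SVP the barrier, counted from the complex of the two partners, moves by 0.4 kcal/mol: the two values count as about the same; both barriers are in electronic energy in the gas phase. And for the level with the third functional, from B3LYP-D3(BJ)/def2-SVP to ωB97X-D/6-311+G(d,p)//B3LYP-D3(BJ)/def2-SVP the barrier, counted from the complex of the two partners, rises by 2.9 kcal/mol; both barriers are in electronic energy in the gas phase.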